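Two bonds have to be made in `Br[C:6]#[N+:1][O-:4].c1coc([C:3]#[N:7])n1>>Br[c:6]1[n:1][o:4][c:3](-c2ncco2)[n:7]1`: C6-N7 and O4-C3. The step drawn here, read from left to right, is a 1,3-dipolar cycloaddition of a nitrile oxide to a cyano group. The nitrile oxide `[O-:4][N+:1]#[C:6]Br` carries bromine on C6, which is triple-bonded to N1; N1 bears the formal positive charge and is joined to O4, which bears the formal negative charge. The other reactant, `[N:7]#[C:3]c1ncco1`, is an oxazole, a five-membered ring of three carbons, one oxygen and one nitrogen. The ring carbon between that oxygen and that nitrogen carries the cyano group, in which C3 is triple-bonded to N7. The triple bonds C6-N1 and N7-C3 are drawn as ring bonds in the product `Br[c:6]1[n:1][o:4][c:3](-c2ncco2)[n:7]1`, an oxadiazole, and the formal charges on N1 and O4 are gone. The new ring holds two carbons, two nitrogens and one oxygen. Its two carbons, C6 and C3, both lie next to N7, and the oxazole ring is attached to C3. Every barrier is taken from the separated molecules; a solvent model enters by single points alone, on the geometries optimised in the gas phase; the level is B3LYP-D3(BJ)/def2-SVP throughout, and the kind of energy is electronic. For this step a barrier of 9.4 kcal/mol in the gas phase stands beside one of 12.1 kcal/mol in a conductor-like polarizable continuum model of acetonitrile: a change of +2.7 kcal/mol. Taking the 66 counted steps of the class together, the same change of medium shifts the barrier by +3.7 kcal/mol in the median, and by +2.7 kcal/mol to +5.1 kcal/mol in eight of ten; this step belongs to those counted and lies at the lower edge of that span. For a further step that belongs to this class, the class's rule gives that step's barrier in the conductor-like model of acetonitrile as the one in the gas phase plus 3.7 kcal/mol; the margin that goes with the estimate is 1.4 kcal/mol, the span's greatest distance from the median; the margin tells how well the one medium's barrier can stand in for the other's, nothing on the continuum model's accuracy. With this step's own numbers the rule reads 9.4 kcal/mol plus 3.7 kcal/mol, or 13.1 kcal/mol; the calculation in the conductor-like model of acetonitrile gives 12.1 kcal/mol; the two lie 1.0 kcal/mol apart, inside the margin; the barrier in the gas phase, left as it is, lies 2.7 kcal/mol from the value computed in the conductor-like model of acetonitrile.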